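`[H]/[N:9]=[C:7](N)\[C:2](C)=[N:3]\O`

Two bonds have to be made: C7-N3 forms and C2-N9 forms. To pay for them, C7-N9 drops to a single bond and C2-N3 drops to a single bond. That much can be read off the drawn reaction, `[H]/[N:9]=[C:7](N)\[C:2](C)=[N:3]\O>>C[C:2]12[NH:9][C:7]1(N)[N:3]2O`. The reactant `[H]/[N:9]=[C:7](N)\[C:2](C)=[N:3]\O` is an open chain in which C2 and C7 are already joined, each carrying a double bond to its own nitrogen. In the product `C[C:2]12[NH:9][C:7]1(N)[N:3]2O` each of these nitrogens is also tied to the other carbon, so two three-membered rings share the edge between C2 and C7. At the saddle point the reacting atoms C2, N3, C7 and N9 form a ring of four atoms.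

What has to be known before any figure is quoted? A barrier is a barrier at some level, counted from some zero. For this text, unless something else is named, an energy here is an electronic energy at B3LYP-D3(BJ)/def2-SVP in the gas phase, and a barrier is counted from the minimum at the reactant end of the path. The saddle point and the minima on both sides of it were optimised at that level; every other level enters as a single point on those geometries.

How high is the climb at the geometry's own level? The calculation gives a barrier of 81.6 kcal/mol in electronic energy above the minimum at the reactant end of the path at B3LYP-D3(BJ)/def2-SVP in the gas phase. And where does the path end? The product minimum lies at a reaction energy of 69.6 kcal/mol in electronic energy between the minima at the two ends of the path at B3LYP-D3(BJ)/def2-SVP in the gas phase.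

Now the sceptic's question proper: how much of this belongs to the molecule, and how much to the choice of level? Take the same functional in its plain form to begin with. The calculation gives a barrier of 80.6 kcal/mol in electronic energy above the minimum at the reactant end of the path at B3LYP/def2-SVP//B3LYP-D3(BJ)/def2-SVP in the gas phase, and for the whole step a reaction energy of 68.5 kcal/mol in electronic energy between the minima at the two ends of the path at B3LYP/def2-SVP//B3LYP-D3(BJ)/def2-SVP in the gas phase.

Next, a different functional with a different basis set. Here the step comes with a reaction energy of 61.9 kcal/mol in electronic energy between the minima at the two ends of the path at M06-2X/def2-TZVP//B3LYP-D3(BJ)/def2-SVP in the gas phase. As for the climb, going from B3LYP-D3(BJ)/def2-SVP to M06-2X/def2-TZVP//B3LYP-D3(BJ)/def2-SVP, in electronic energy in the gas phase, moves the barrier, counted from the minimum at the reactant end of the path, by 0.0 kcal/mol, which counts as about the same.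

What does the remaining functional say on the same basis set? For the whole step the calculation gives a reaction energy of 65.1 kcal/mol in electronic energy between the minima at the two ends of the path at ωB97M-V/def2-TZVP//B3LYP-D3(BJ)/def2-SVP in the gas phase. For the climb, going from B3LYP-D3(BJ)/def2-SVP to ωB97M-V/def2-TZVP//B3LYP-D3(BJ)/def2-SVP, in electronic energy in the gas phase, moves the barrier, counted from the minimum at the reactant end of the path, by 0.1 kcal/mol, which counts as about the same.

Which values stand side by side, then, when all four levels are asked about this one saddle point? The calculation's reply is that with the saddle point and the minima on both sides kept as optimised at B3LYP-D3(BJ)/def2-SVP, the barrier in electronic energy above the minimum at the reactant end of the path in the gas phase comes to 80.6 kcal/mol at B3LYP/def2-SVP, 81.7 kcal/mol at M06-2X/def2-TZVP, 81.5 kcal/mol at ωB97M-V/def2-TZVP and 81.6 kcal/mol at B3LYP-D3(BJ)/def2-SVP.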